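I start with the step as drawn: `C[CH:9](O)[CH:4](C)[CH:3]1[O:2][CH2:1]1>>C[CH:9](O)/[CH:3]=[CH:4]\C.[O:2]=[CH2:1]`.

The forecaster thought that the epoxide ring would come apart at C3 on both sides at once. It pictured a cycloreversion of the ring coupled to a shift of C9 from C4 to C3.

Before I go on, I read the drawing myself. C3, O2 and C1 make a three-membered ring. C3 carries C4, and C4 carries a methyl group and C9. C9 carries a methyl group and a hydroxyl group. On the product side C9 sits on C3, and C1 and O2 stand apart as formaldehyde. So C3-C9 forms, while C9-C4, C3-C1 and C3-O2 break. C3-C4 rises to a double bond, and C1-O2 rises to a double bond. That is the whole bond list, and I commit to it.

Now the forecaster's reasoning on the cost. The forecaster reasoned that the step would have to pay for two strong sigma bonds at one carbon before the new pi bonds gave anything back. It reasoned that C3 would be left electron-deficient, close to a carbene-like centre. The methyl on C4 should help against that deficiency. The forecaster judged that a secondary carbon with a hydroxyl group would migrate with some reluctance. The carbene-like character at C3 should be only partly relieved by the shift. From this the forecaster guessed a figure for the barrier.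

Then the forecaster's reasoning on the geometry. The forecaster reasoned that the ring would have to open before the migration became favourable. It pictured C9 bridging C4 and C3 while still closer to its origin. It expected C3-C9 to stay long and C9-C4 to be stretched only moderately. The forecaster concluded that the transition state would be late. The breaking at C3 should be essentially complete by then, and the alkene should already be taking shape.

I have that forecast in front of me, so I open the calculation. What follows is electronic energy at M06-2X/def2-TZVP on geometries from B3LYP-D3(BJ)/def2-SVP in the gas phase wherever nothing else is named, with each barrier counted from the minimum at the reactant end of the path.

I begin with the height of the pass, and I want it at all three levels. The barrier in electronic energy above the minimum at the reactant end of the path in the gas phase, always with the saddle point and the minima on both sides as optimised at B3LYP-D3(BJ)/def2-SVP, comes to 77.9 kcal/mol at B3LYP-D3(BJ)/def2-SVP, 81.1 kcal/mol at ωB97M-V/def2-TZVP and 83.3 kcal/mol at M06-2X/def2-TZVP. The blind forecast of 70.0 kcal/mol for the barrier in electronic energy above the minimum at the reactant end of the path at M06-2X/def2-TZVP//B3LYP-D3(BJ)/def2-SVP in the gas phase came out 13.3 kcal/mol too low. The other energy I need is the one between the two ends, and here the step carries a 10.1 kcal/mol reaction energy in electronic energy between the minima at the two ends of the path at M06-2X/def2-TZVP//B3LYP-D3(BJ)/def2-SVP in the gas phase.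

Next I go to the geometry, one bond at a time. The bond that breaks at C9 comes up now. I start from a C9-C4 distance of 1.55 Å at the reactant end of the path and reach a C9-C4 distance of 2.10 Å at the transition state. The forecast of 1.75 Å for C9-C4 came out 0.35 Å too short.

Then the new bond. I set a C3-C9 distance of 1.51 Å at the product end of the path beside a C3-C9 distance of 1.91 Å at the transition state. The forecast of 2.15 Å for C3-C9 came out 0.24 Å too long.

Now the ring. One ring bond starts at a C3-C1 distance of 1.48 Å at the reactant end of the path and stands at a C3-C1 distance of 1.54 Å at the transition state. The other starts at a C3-O2 distance of 1.42 Å at the reactant end of the path and stands at a C3-O2 distance of 2.18 Å at the transition state.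

Distances alone leave me short, so I move to electrons. Charges are IAO charges and bond orders are Wiberg bond orders in the IAO basis, at B3LYP-D3(BJ)/def2-SVP. Around C9 I note C3-C9 with a bond order of 0.47 at the transition state and C9-C4 with a bond order of 0.35. The ring gives C3-C1 with a bond order of 0.92 and C3-O2 with a bond order of 0.22. The two bonds headed for double character show C3-C4 with a bond order of 1.26 and C1-O2 with a bond order of 1.22. I check one atom as well, the ring oxygen, with O2 with a charge of -0.40 e at the reactant end of the path and O2 with a charge of -0.65 e at the transition state.

How far has each bond come? C3-O2 has covered 76% of the way to its product bond order, and C3-C1 has covered 8% of the way to its product bond order. The guess that these two bonds would break at once does not hold: C3-O2 is far ahead. The breaking at C3 is also less complete than forecast, with C3-C1 nearly intact at the transition state. Around C9, C9-C4 has covered 64% of the way to its product bond order, and C3-C9 has covered 46% of the way to its product bond order. What about the sequence? Along the path C3-O2 changes before C3-C1. Along the path C3-C1 lags behind C9-C4. Along the path the bonds change in one stage. On average the four forming and breaking bonds stand at 49% of their change in bond order at the transition state. I also note a synchronicity of 0.70 at the transition state.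

One question remains: where on the path does the pass lie? The blind forecast that the transition state would be late does not hold: the saddle point is central.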